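We start at the reactant end of the path, with the azide `[N-]=[N+]=Nc1ccc([N+](=O)[O-])cc1` and the alkene `C=CCC#N` on the board and each bond as drawn. The whole step, with labels on the reacting atoms, is `O=[N+]([O-])c1ccc([N:7]=[N+:2]=[N-:5])cc1.N#CC[CH:8]=[CH2:4]>>N#CC[C@H:8]1[N:7](c2ccc([N+](=O)[O-])cc2)[N:2]=[N:5][CH2:4]1`. The step drawn here, read from left to right, is a 1,3-dipolar cycloaddition of an azide to an alkene.

Let us walk along the azide. Its three nitrogens form a chain. N7 carries the aromatic ring, and that ring has a nitro group at the position opposite N7. N2 stands in the middle of the chain with a formal positive charge, and N5 is the terminal nitrogen with a formal negative charge. Now the alkene. C8 and C4 share the double bond; C8 carries a methylene group that leads on to the cyano group, and C4 is the methylene end.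

Two bonds form in this step: N7-C8 and N5-C4. So the chain of nitrogens and the two alkene carbons join up, and the drawn product holds a ring of five atoms: N7, N2, N5, C4 and C8. In that ring C8-C4 drops to a single bond, and N7-N2 drops to a single bond. The aromatic ring stays on N7, and the side chain with the cyano group stays on C8.

We need two conventions for what comes next. Here the level is B3LYP-D3(BJ)/def2-SVP in the gas phase, energies are told in electronic energy and a barrier is measured from the complex of the two partners, save where something else is named. The charges are IAO charges and the bond orders are of Wiberg's kind, in the IAO basis.

With those in hand, we take the open questions one at a time. Where does the transition state lie? The transition state lies at 45% of the stretch of the path in which the bonds change. At that place on the path our eyes go to N7 and C8, and to N5 and C4: 45% into the stretch of the path in which the bonds change, the electronic energy at B3LYP-D3(BJ)/def2-SVP in the gas phase stands at 19.0 kcal/mol above the complex of the two partners; N7-C8 is 2.18 Å long (bond order 0.31), N5-C4 is 2.06 Å long (0.41).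

How far have the two forming bonds come at this saddle point? At the transition state the two forming bonds stand, on average, at 37% of their change in bond order; under 40% counts as early and over 60% as late, so it is early; the per cent of the stretch measures something else, the place on the way.

And how high is the saddle point? The calculation finds a 19.0 kcal/mol barrier in electronic energy above the complex of the two partners at B3LYP-D3(BJ)/def2-SVP in the gas phase. Right beside it stands a 23.9 kcal/mol barrier in electronic energy above the complex of the two partners at ωB97M-V/def2-TZVP//B3LYP-D3(BJ)/def2-SVP in the gas phase. Along the path the bonds change in one stage.

We stay with N7, C8, N5 and C4 at the next place on the path: 96% into the stretch of the path in which the bonds change, the electronic energy at B3LYP-D3(BJ)/def2-SVP in the gas phase stands at 9.7 kcal/mol below the complex of the two partners; N7-C8 is 1.66 Å long (bond order 0.85), N5-C4 is 1.53 Å long (0.96). From the point at 96% of that stretch the energy has 11.3 kcal/mol yet to fall to the minimum at the product end of the path. For the step as a whole, the calculation gives a reaction energy of -21.0 kcal/mol in electronic energy between the minima at the two ends of the path at B3LYP-D3(BJ)/def2-SVP in the gas phase.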